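What can be read off the drawing comes first, and for `COC(=O)[C:6]1=[C:9](Oc2ccccc2)[CH2:5][O:8][C:7](=O)[CH2:4]1` it concerns the groups on and next to the reacting atoms. C6 carries the ester group, a methyl ester joined to the ring through its carbonyl carbon. C9 carries the phenoxy group, bound through its oxygen. C6 and C9 are the two carbons of the ring's double bond, so each of these groups stands on an alkene carbon. C4 and C5 are methylene carbons, each with two hydrogens and no other substituent. C4 stands between C6 and the carbonyl carbon C7, and C5 stands between C9 and the ring oxygen O8. C7 bears a carbonyl oxygen outside the ring in addition to O8, so C7 and O8 make up an ester link inside the ring. The ring has six atoms: C4, C6, C9, C5, O8 and C7.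

The step as drawn is `COC(=O)[C:6]1=[C:9](Oc2ccccc2)[CH2:5][O:8][C:7](=O)[CH2:4]1>>COC(=O)[C:6]([C:9](Oc1ccccc1)=[CH2:5])=[CH2:4].O=[C:7]=[O:8]`. As drawn, from left to right, this step is a retro-hetero-Diels-Alder loss of carbon dioxide from a 3,6-dihydro-2-pyranone to a diene.

Read from left to right, one molecule goes in and two come out. Two bonds break, C4-C7 and C5-O8, and these are the two ring bonds that tie C7 and O8 to the carbon chain. O8-C7 rises to a double bond, and C7 keeps its carbonyl oxygen, which gives `O=C=O`. The four carbons C4, C6, C9 and C5 remain as a chain. C4-C6 rises to a double bond, C9-C5 rises to a double bond, and C6-C9, the double bond of the ring, drops to a single bond. The result is the diene `COC(=O)[C:6]([C:9](Oc1ccccc1)=[CH2:5])=[CH2:4]`, with C4 and C5 as its methylene ends. The ester group stays on C6 and the phenoxy group stays on C9, the two inner carbons of the diene. The phenyl ring of the phenoxy group and the methyl group of the ester carry no labels, and no bond of theirs changes.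

How far have C4-C7 and C5-O8 come at the saddle point, and where does this step stand among the steps of its class?

Counted from the minimum at the reactant end of the path, the energies are electronic, at B3LYP-D3(BJ)/def2-SVP in the gas phase; how far a bond has come is measured by the share made of its change in Wiberg bond order from end to end of the path. This step's barrier is 43.0 kcal/mol and its reaction energy -2.5 kcal/mol. The saddle point has C4-C7 at 1.76 Å (bond order 0.62) and C5-O8 at 2.19 Å (bond order 0.29). The 409 steps of its class, computed alike, have a median of 53% for how far the two breaking bonds have come at the saddle point, and eight of ten lie between 50% and 56%; here it is 53% on the mean: this step lies inside that span. Cut in two at their median reaction energy, -0.4 kcal/mol, these steps stand so: the half with the lower reaction energies has its saddle points at a median of 53%, the other half at 54%: within a point of each other: in this class the two halves do not part; this step is of the half with the lower reaction energies. Beside two other classes computed alike, from the most downhill on, each with its median reaction energy and the median of how far the bonds have come at its saddle points: 223 steps of the kind a 1,3-dipolar cycloaddition of a nitrone to an alkyne: -43.3 kcal/mol, 31%; 120 steps of the kind a propargyl Claisen-type [3,3]-sigmatropic rearrangement to an allene: -24.9 kcal/mol, 38%; this step's own class, 409 steps: -0.4 kcal/mol, 53%. Of every 100 steps of this step's class 0 have the bond in C4-C7's place further along at the saddle point, 100 the one in C5-O8's place, and in 0 the two are level or no call can be made; in this step C5-O8 is the further along. Eight of ten or more of the steps of this step's class keep within 3 points of its median; allow for as much on a next step of the class.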